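`CC[S@@:6](=O)[O:9][CH2:5][C:4]#[C:3]COC`

The ring of atoms in which the bonds change has five members at the transition state, S6, O9, C5, C4 and C3, and the drawn reaction shows how they are linked: `CC[S@@:6](=O)[O:9][CH2:5][C:4]#[C:3]COC>>CC[S@@:6](=O)(=[O:9])[C:3](COC)=[C:4]=[CH2:5]`. The step drawn here, read from left to right, is a [2,3] rearrangement of a propargyl sulfinate to an allenyl sulfone. On the left, an ethyl group sits on S6, which carries one oxygen through a double bond and O9 through a single bond. O9 is also bonded to the methylene carbon C5, and C5 is attached to the triple bond between C4 and C3. C3 carries the methoxymethyl group. On the right, S6 is bonded to C3, and C5 has lost its oxygen. So C3-S6 forms and C5-O9 breaks in the same step. C4-C5 rises to a double bond, and O9-S6 rises to a double bond. C3-C4 is drawn triple in the reactant and double in the product.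

How high is the climb to that transition state? When a chemist quotes "the barrier", which number is meant: the bare electronic energy, or one with vibrations and temperature counted in? Does the number move with the handling of the low modes, or with the standard state? And where does the step land once it is over?

What follows is electronic energy at ωB97M-V/def2-TZVP on geometries from B3LYP-D3(BJ)/def2-SVP in the gas phase wherever nothing else is named, with each barrier counted from the reactant at its lowest located minimum. Starting from the bare electronic energy, the calculation places the step at a barrier above the reactant at its lowest located minimum, in electronic energy at ωB97M-V/def2-TZVP//B3LYP-D3(BJ)/def2-SVP in the gas phase that comes to 23.4 kcal/mol. Zero-point energy comes in next, and the step faces a barrier above the reactant at its lowest located minimum, in electronic energy with zero-point energy at ωB97M-V/def2-TZVP//B3LYP-D3(BJ)/def2-SVP in the gas phase that comes to 23.0 kcal/mol. The enthalpy of activation is the heat content of the transition state minus that of the reactant, with vibrational and thermal energy counted on top of the electronic energy. For this rearrangement the computed value is a barrier above the reactant at its lowest located minimum, in enthalpy at ωB97M-V/def2-TZVP//B3LYP-D3(BJ)/def2-SVP in the gas phase that comes to 22.2 kcal/mol. Free energy is the quantity many chemists reach for, and here the step faces a barrier above the reactant at its lowest located minimum, in free energy (harmonic, 1 atm) at ωB97M-V/def2-TZVP//B3LYP-D3(BJ)/def2-SVP in the gas phase that comes to 25.8 kcal/mol. The low modes can be treated another way, which gives a barrier above the reactant at its lowest located minimum, in free energy (low modes after Grimme, 1 atm) at ωB97M-V/def2-TZVP//B3LYP-D3(BJ)/def2-SVP in the gas phase that comes to 24.5 kcal/mol. The standard state is the remaining choice: the harmonic treatment gives a barrier above the reactant at its lowest located minimum, in free energy (harmonic, 1 M) at ωB97M-V/def2-TZVP//B3LYP-D3(BJ)/def2-SVP in the gas phase that comes to 25.8 kcal/mol, and the low-mode treatment gives a barrier above the reactant at its lowest located minimum, in free energy (low modes after Grimme, 1 M) at ωB97M-V/def2-TZVP//B3LYP-D3(BJ)/def2-SVP in the gas phase that comes to 24.5 kcal/mol.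

The step has a reaction energy between the minima at the two ends of the path, in electronic energy at ωB97M-V/def2-TZVP//B3LYP-D3(BJ)/def2-SVP in the gas phase that comes to -15.2 kcal/mol. It also has a reaction energy between the minima at the two ends of the path, in electronic energy at B3LYP-D3(BJ)/def2-SVP in the gas phase that comes to -4.2 kcal/mol.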